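In the step `NC1C=[CH:7][CH:2]1[CH:3]=[C:5]=O>>NC1C=[CH:7][C:5](=O)[CH:3]=[CH:2]1`, C5-C7 has to form and C7-C2 has to break. By its class are meant the steps of two public data sets, computed anew, that share its pattern of bonds formed, broken and changed in order between the same elements. The reactant `NC1C=[CH:7][CH:2]1[CH:3]=[C:5]=O` is a cyclobutene that carries a ketene group. Its ring of four carbons consists of C2, C7, an unlabelled alkene carbon with one hydrogen, and a saturated carbon that bears the amino group and one hydrogen. The ring double bond joins C7 to the unlabelled alkene carbon, and C7 bears one hydrogen. C2 is a saturated ring carbon with one hydrogen, bonded to C7, to the amino-bearing carbon and to C3. The amino group therefore stands on a neighbour of C2, outside the set of labelled atoms. The ketene chain runs from C2 through C3, which bears one hydrogen, to C5, which bears the oxygen. C3 and C5 are joined by a double bond, and C5 and the oxygen by another. The reacting atoms are C2, C3, C5 and C7, and at the saddle point they form a ring of four atoms. C5-C7 forms and joins the ketene carbon C5 to the alkene carbon C7. C7-C2 breaks, and the four-membered ring opens. C3-C2 rises to a double bond, and C5-C3 drops to a single bond. The product `NC1C=[CH:7][C:5](=O)[CH:3]=[CH:2]1` is a cyclohexadienone with a new six-membered carbon ring, in which C5 is a ketone carbon bonded to C3 and C7, and the amino-bearing carbon lies across the ring from C5. Electronic energies in the gas phase, barriers from the minimum at the reactant end of the path; both levels on geometries from B3LYP-D3(BJ)/def2-SVP. The barrier of this step: 59.8 kcal/mol at M06-2X/def2-TZVP; 58.5 kcal/mol at ωB97M-V/def2-TZVP; the move, -1.3 kcal/mol. Among the 808 steps of its class computed alike the median move is +0.4 kcal/mol; between -1.1 kcal/mol and +2.2 kcal/mol lie eight of ten: this step lies under the lower end of that span. The class's median move, +0.4 kcal/mol, is small: what counts on a next step of this class computed alike is the allowance: the barrier at M06-2X/def2-TZVP with the median added came within 1.8 kcal/mol of the barrier at ωB97M-V/def2-TZVP in eight of ten or more of these steps. For this step too the sum came within the allowance: 60.2 kcal/mol, 1.7 kcal/mol from its barrier at ωB97M-V/def2-TZVP; that allowance is the span's longer side: a step can lie beyond the nearer end of the span and within the allowance; without the median added the miss is 1.3 kcal/mol; this step is itself among the 808 steps counted.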